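Which bonds have to be made and broken in `CC[S@+:6]([CH2:7][CH3:3])[CH-:9]C#N>>[CH2:3]=[CH2:7].CC[S:6][CH2:9]C#N`? One forms, H3-C9, and two break, H3-C3 and C7-S6. As drawn, from left to right, this step is an alpha',beta elimination of a free sulfonium ylide over five centres, the ylide carbon taking the beta hydrogen, giving an alkene and a sulfide. What do you have on the left? You have a single molecule, the sulfonium ylide `CC[S+:6]([CH-:9]C#N)[CH2:7][CH3:3]`, with a formal positive charge on S6 and a formal negative charge on C9. Where are the reacting atoms? C7 and C3 make up one of the two ethyl groups on S6: C7 is the methylene carbon bonded to S6, and C3 is the methyl carbon that holds H3. S6 carries the second ethyl group, and C9 bears the cyano group. What do you find on the right? You find two neutral molecules. One is ethene, `[CH2:3]=[CH2:7]`, made of C3 and C7, and C3-C7 rises to a double bond. The other is the sulfide `CC[S:6][CH2:9]C#N`, with both formal charges gone and the former H3 attached to C9. Geometries, harmonic frequencies and energies are all computed at B3LYP-D3(BJ)/def2-SVP in the gas phase; both reaction energies are differences between the separate, relaxed molecules of the two sides, product side less reactant side; the class is one in which one molecule becomes two. The correction of this step is -2.1 kcal/mol: its reaction energy is -8.7 kcal/mol in electronic energy and -10.8 kcal/mol with zero-point energy. Zero-point energy is what vibrations hold even at absolute zero; two molecules made from one have fewer vibrations together than the one had. Class aside, over 8,144 computed steps in which one molecule becomes two, none larger than 24 non-hydrogen atoms, the corrections centre on a median of -3.8 kcal/mol, with four in five between -5.0 kcal/mol and -2.4 kcal/mol; for a step whose class is not counted, that gives: electronic reaction energy less 3.8 kcal/mol, margin 1.4 kcal/mol. Among 50 counted steps of this class the median correction is -1.2 kcal/mol; -1.7 kcal/mol to -1.0 kcal/mol holds four in five; this step lies under that range. For a further step of the class: take 1.2 kcal/mol off its electronic reaction energy to obtain the one with zero-point energy; margin 0.5 kcal/mol (how far that range reaches from its median); neither margin says how accurate a reaction energy is at this level: each measures the spread of the correction. Here the rule by the count of molecules yields -12.5 kcal/mol and the calculation -10.8 kcal/mol: a gap of 1.7 kcal/mol, outside that rule's margin of 1.4 kcal/mol. With the class's median instead, -8.7 kcal/mol less 1.2 kcal/mol makes -9.9 kcal/mol, 0.9 kcal/mol away from the computed -10.8 kcal/mol, outside the class's margin of 0.5 kcal/mol; of the two the class's rule lands nearer.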